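Two bonds carry this step, and we read them off the reaction as drawn, `CCC[C:1]#[C:2][C@@H:5](C)[O:9][S:7]C>>CCC[C:1](=[C:2]=[CH:5]C)[S@@:7](C)=[O:9]`: C1-S7 forms and C5-O9 breaks. In the reactant, O9 is bonded to C5 and to S7, C5 bears a methyl group and is joined to C2 of the alkyne, and the propyl chain stands on C1. C1-C2 is drawn triple in the reactant and double in the product, C2-C5 single and then double, O9-S7 single and then double. As drawn, from left to right, this step is a [2,3]-sigmatropic rearrangement of a propargylic sulfenate to an allenyl sulfoxide. At the saddle point the reacting atoms C1, C2, C5, O9 and S7 form a ring of five atoms.

We have that saddle point and the minima on both sides optimised at B3LYP-D3(BJ)/def2-SVP, and every other level is a single point on those geometries. How high is the barrier there, and what does each other level do to it? What energy separates the two ends of the path? One convention from here on: energies are given in electronic energy at B3LYP-D3(BJ)/def2-SVP in the gas phase and a barrier is counted from the reactant at its lowest located minimum, unless something else is named.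

Let us take the shifts on the board ahead of the barriers themselves. We keep the basis set for our opening move: going from B3LYP-D3(BJ)/def2-SVP to PBE0-D3(BJ)/def2-SVP//B3LYP-D3(BJ)/def2-SVP, in electronic energy in the gas phase, raises the barrier, counted from the reactant at its lowest located minimum, by 1.1 kcal/mol. We keep the basis set once more: going from B3LYP-D3(BJ)/def2-SVP to ωB97X-D/def2-SVP//B3LYP-D3(BJ)/def2-SVP, in electronic energy in the gas phase, raises the barrier, counted from the reactant at its lowest located minimum, by 6.9 kcal/mol. Now we swap the basis set on that last level: going from B3LYP-D3(BJ)/def2-SVP to ωB97X-D/def2-TZVP//B3LYP-D3(BJ)/def2-SVP, in electronic energy in the gas phase, moves the barrier, counted from the reactant at its lowest located minimum, by 0.9 kcal/mol: the two values count as about the same. The final move on the board brings in one new level: going from B3LYP-D3(BJ)/def2-SVP to ωB97M-V/def2-TZVP//B3LYP-D3(BJ)/def2-SVP, in electronic energy in the gas phase, raises the barrier, counted from the reactant at its lowest located minimum, by 1.2 kcal/mol.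

Now the barriers, level by level, in the same sequence. The calculation opens the column with a barrier of 21.7 kcal/mol in electronic energy above the reactant at its lowest located minimum at B3LYP-D3(BJ)/def2-SVP in the gas phase. Beneath it we write a barrier of 22.8 kcal/mol in electronic energy above the reactant at its lowest located minimum at PBE0-D3(BJ)/def2-SVP//B3LYP-D3(BJ)/def2-SVP in the gas phase. Then comes a barrier of 28.6 kcal/mol in electronic energy above the reactant at its lowest located minimum at ωB97X-D/def2-SVP//B3LYP-D3(BJ)/def2-SVP in the gas phase. The next line carries a barrier of 22.6 kcal/mol in electronic energy above the reactant at its lowest located minimum at ωB97X-D/def2-TZVP//B3LYP-D3(BJ)/def2-SVP in the gas phase. The column closes with a barrier of 22.9 kcal/mol in electronic energy above the reactant at its lowest located minimum at ωB97M-V/def2-TZVP//B3LYP-D3(BJ)/def2-SVP in the gas phase.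

Now the two ends of the path, with the product `CC=C=C(CCC)[S@@](C)=O` set against the reactant `CCCC#C[C@@H](C)OSC`. We start a second column with a reaction energy of 7.3 kcal/mol in electronic energy between the reactant and the product, each at its lowest located minimum at B3LYP-D3(BJ)/def2-SVP in the gas phase. Beneath it stands a reaction energy of 6.2 kcal/mol in electronic energy between the reactant and the product, each at its lowest located minimum at PBE0-D3(BJ)/def2-SVP//B3LYP-D3(BJ)/def2-SVP in the gas phase. Then comes a reaction energy of 9.9 kcal/mol in electronic energy between the reactant and the product, each at its lowest located minimum at ωB97X-D/def2-SVP//B3LYP-D3(BJ)/def2-SVP in the gas phase. The next line carries a reaction energy of -1.7 kcal/mol in electronic energy between the reactant and the product, each at its lowest located minimum at ωB97X-D/def2-TZVP//B3LYP-D3(BJ)/def2-SVP in the gas phase. The column closes with a reaction energy of 0.3 kcal/mol in electronic energy between the reactant and the product, each at its lowest located minimum at ωB97M-V/def2-TZVP//B3LYP-D3(BJ)/def2-SVP in the gas phase.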